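`[H]/[N:8]=[C:2](/[CH:4]=[C:3](/C)O)[NH2:9]`

Two bonds carry the step: C3-N9 forms and C2-N9 breaks. In the reactant `[H]/[N:8]=[C:2](/[CH:4]=[C:3](/C)O)[NH2:9]` the amino nitrogen N9 is bonded to C2, the carbon that also bears the imine nitrogen N8 and is joined through C4 to C3. C3 holds a methyl group and a hydroxyl group and is drawn with a double bond to C4. In the product `C[C:3](O)([CH:4]=[C:2]=[NH:8])[NH2:9]` the amino group stands on C3, which now has four single bonds. The amino group has thus moved from one end of the three-carbon chain to the other, past C4. The bonds along the chain are redrawn with it: C3-C4 drops to a single bond, and C2-C4 rises to a double bond. C2 is left with two neighbours, C4 and N8, each drawn with a double bond to it. At the saddle point, four of the five reacting atoms form a ring, made up of N9, C2, C4 and C3, while N8 lies outside it and takes part through C2-N8. The saddle point and the minima on both sides of it were optimised at B3LYP-D3(BJ)/def2-SVP in the gas phase; each of the other levels is a single point on those geometries. How high is the barrier of this migration, and how far does the number differ from one level to another? What is the energy of the product minimum against the reactant minimum at each level? A convention comes before the energies: unless something else is named, an energy here is an electronic energy at B3LYP-D3(BJ)/def2-SVP in the gas phase, and a barrier is counted from the minimum at the reactant end of the path. For the climb to the four-membered ring, on the geometries optimised at B3LYP-D3(BJ)/def2-SVP, the saddle point's and those of the minima on both sides, the barrier in electronic energy above the minimum at the reactant end of the path in the gas phase comes to 64.4 kcal/mol at B3LYP-D3(BJ)/def2-SVP, 65.4 kcal/mol at M06-2X/def2-TZVP and 63.1 kcal/mol at ωB97M-V/def2-TZVP.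

The two ends of the path come next. The geometry's own level yields a reaction energy in electronic energy between the minima at the two ends of the path at B3LYP-D3(BJ)/def2-SVP in the gas phase that comes to 22.8 kcal/mol. The first single-point level has a reaction energy in electronic energy between the minima at the two ends of the path at M06-2X/def2-TZVP//B3LYP-D3(BJ)/def2-SVP in the gas phase that comes to 19.4 kcal/mol. The second single-point level has a reaction energy in electronic energy between the minima at the two ends of the path at ωB97M-V/def2-TZVP//B3LYP-D3(BJ)/def2-SVP in the gas phase that comes to 19.3 kcal/mol.

Set against the geometry's own level, going from B3LYP-D3(BJ)/def2-SVP to ωB97M-V/def2-TZVP//B3LYP-D3(BJ)/def2-SVP, in electronic energy in the gas phase, lowers the barrier, counted from the minimum at the reactant end of the path, by 1.2 kcal/mol.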